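The question is which two bonds each orientation of methyl azide, `C[N:1]=[N+:5]=[N-:6]`, makes with the ring alkene of `[CH:8]1=[C:4](C2OCCO2)CCC1`, and how high the barrier of each orientation comes out.

The two alkene carbons differ as drawn. C8 bears one hydrogen and a ring methylene group. C4 bears no hydrogen; it holds a ring methylene group and the dioxolane ring, attached through the carbon between the two ring oxygens. The ends of the azide differ as well. N1 carries the methyl group, N6 is the bare terminal nitrogen, and N5 stands between them with the formal positive charge, while N6 has the formal negative charge.

Two orientations are open from the same two molecules. Path 1 is drawn as `C[N:1]=[N+:5]=[N-:6].C1C[CH:8]=[C:4](C2OCCO2)C1>>C[N:1]1[N:5]=[N:6][C@:4]2(C3OCCO3)CCC[C@H:8]12`. Here N1-C8 and N6-C4 form, with the methylated nitrogen going to the carbon that bears hydrogen. Path 2 is drawn as `C[N:1]=[N+:5]=[N-:6].C1C[CH:8]=[C:4](C2OCCO2)C1>>C[N:1]1[N:5]=[N:6][C@@H:8]2CCC[C@:4]12C1OCCO1`. Here N1-C4 and N6-C8 form, and the two azide ends have changed partners. On both paths C4-C8 drops to a single bond, and N1-N5 drops to a single bond. Both products hold a new five-membered ring made of N1, N5, N6, C4 and C8. C4 ends with four neighbours other than hydrogen in either product, and C8 keeps its hydrogen.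

The forecaster reasoned that the methylated nitrogen N1 was the larger end of the azide. It reasoned that N1 on C4 would press the methyl group against the dioxolane ring and the carbocycle on path 2. It thought that the slender N6 would settle over C4 more easily on path 1. The forecaster argued that the dioxolane ring would donate weakly and would raise the electron density at C8, which is probably mistaken, as an acetal attached through its carbon withdraws weakly by induction. It mistook N1 for the electrophilic end, which in an azide is the terminal nitrogen, and so reasoned that N1 would seek C8. The forecaster expected that path 1 would have the lower barrier.

Unless something else is named, an energy here is an electronic energy at ωB97M-V/def2-TZVP on geometries from B3LYP-D3(BJ)/def2-SVP in the gas phase and a barrier is counted from the separated molecules. On the barriers of the two paths, the blind forecast that path 1 would have the lower barrier does not hold: the barrier in electronic energy above the separated molecules at ωB97M-V/def2-TZVP//B3LYP-D3(BJ)/def2-SVP in the gas phase on path 2, 17.3 kcal/mol, and that on path 1, 16.9 kcal/mol, are about the same.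

What do the two transition states look like? In both of them the reacting atoms form a ring of five atoms. By bond order is meant the Wiberg bond order in the IAO basis, at B3LYP-D3(BJ)/def2-SVP.

Take path 1. There N1-C8 stands at 32% of its change in bond order at the transition state of path 1, and N6-C4 stands at 31% of its change in bond order. N1-C8 and N6-C4 are about equally far along at the transition state of path 1. The same saddle point has a synchronicity of 0.99 at the transition state of path 1.

Now path 2. Here N1-C4 stands at 30% of its change in bond order at the transition state of path 2, and N6-C8 stands at 37% of its change in bond order. This saddle point has a synchronicity of 0.91 at the transition state of path 2.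

Side by side, the barrier in electronic energy above the separated molecules at ωB97M-V/def2-TZVP//B3LYP-D3(BJ)/def2-SVP in the gas phase of path 1 and that of path 2 lie 0.4 kcal/mol apart, which counts as about the same. Path 1 and path 2 lie too close to name a winner.

What sets the two transition states apart? On the progress of the new bonds, the mean share of their change in bond order that the two forming bonds have made at the transition state of path 2, 33%, and that at the transition state of path 1, 32%, are about the same. On the balance between the two new bonds, the synchronicity at the transition state of path 2, 0.91, is smaller than that at the transition state of path 1, 0.99. As for the place of the saddle point along the path, the transition state is early in both paths.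

The products come next, and the reaction energy in electronic energy between the separate, relaxed molecules of the two sides at ωB97M-V/def2-TZVP//B3LYP-D3(BJ)/def2-SVP in the gas phase on path 2, -37.3 kcal/mol, and that on path 1, -37.3 kcal/mol, are about the same. For a second pair of barriers, the barrier in electronic energy above the separated molecules at B3LYP-D3(BJ)/def2-SVP in the gas phase on path 2, 10.7 kcal/mol, and that on path 1, 11.2 kcal/mol, are about the same.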